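The bonds to make in `C[c:10]1[n:8][n:9][cH:1][n:3][n:11]1.CO[C:4]#[C:6]C>>CO[C:4]1=[C:6](C)[C@:10]2(C)[N:8]=[N:9][C@H:1]1[N:3]=[N:11]2` are C10-C6 and C1-C4, both new carbon-carbon bonds, and no bond breaks outright. As drawn, from left to right, this step is a Diels-Alder reaction of an azine with an alkyne. The azine `C[c:10]1[n:8][n:9][cH:1][n:3][n:11]1` is a six-membered ring of four nitrogens and two carbons, with the nitrogens paired in two nitrogen-nitrogen links. Its two carbons are the reacting atoms on this side: C10 carries a methyl group and C1 carries a hydrogen. The alkyne `C[C:6]#[C:4]OC` has a methoxy group on C4 and a methyl group on C6, at the two ends of its triple bond. The pairing as drawn puts the methyl-bearing C10 on the methyl-bearing C6, and the hydrogen-bearing C1 on the methoxy-bearing C4. The product `CO[C:4]1=[C:6](C)[C@:10]2(C)[N:8]=[N:9][C@H:1]1[N:3]=[N:11]2` is a single bicyclic molecule with three two-atom bridges between two bridgehead carbons. C10 and C1 are those bridgeheads. The bridge from the alkyne is C6-C4, a triple bond on the left of the arrow and a double bond on the right. The ring bonds C10-N8, C10-N11, N3-C1 and N9-C1 each drop to a single bond. N8-N9 and N11-N3 each rise to a double bond, and these two form the other bridges. In this class two molecules become one; a reaction energy here is the product side's energy less the reactant side's, taken between the separate, relaxed molecules of the two sides; geometries, harmonic frequencies and energies are all computed at B3LYP-D3(BJ)/def2-SVP in the gas phase. This step's reaction energy is -43.2 kcal/mol in electronic energy and -39.9 kcal/mol with zero-point energy: a correction of +3.3 kcal/mol. Every vibration keeps some energy even at absolute zero, its zero-point energy, and the correction is the change of that energy; two molecules end as one, so free motion has turned into further vibrations, and the product side holds more zero-point energy. Taking every class together, over 30,156 computed steps in which two molecules become one, none larger than 28 non-hydrogen atoms, the median correction is +4.5 kcal/mol, four in five from +3.4 kcal/mol to +5.6 kcal/mol; a step of an unknown class can go by the rule by the count of molecules: add 4.5 kcal/mol to its electronic reaction energy, with a margin of 1.1 kcal/mol. That count is mostly of cycloadditions, though, and a whole class of any kind can lie outside its margin. Within the class, over 182 counted steps, the correction has its median at +3.5 kcal/mol; +3.0 kcal/mol to +3.9 kcal/mol holds four of five; this step lies inside that range. For a further step of the class: add 3.5 kcal/mol to its electronic reaction energy to obtain the one with zero-point energy; margin 0.5 kcal/mol, that range's farthest reach from its median, which covers at least four in five of the counted steps; the two margins come from how far the corrections scatter; the error of the level itself is in neither. On this step the rule by the count of molecules gives -38.7 kcal/mol against -39.9 kcal/mol computed: 1.2 kcal/mol apart, outside the count's margin of 1.1 kcal/mol. By the class's rule the estimate is -43.2 kcal/mol plus 3.5 kcal/mol, or -39.7 kcal/mol: a gap of 0.2 kcal/mol to the computed -39.9 kcal/mol, inside that rule's margin of 0.5 kcal/mol; on this step the class's rule is the closer of the two.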